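Let us start with what has to change. Two new bonds have to form between `C[CH:3]=[N+:9]=[N-:7]` and `CC(C)(C)O[C:2](C)=[CH2:8]`. C3 and N7 are the ends of the chain C3, N9, N7, and C2 and C8 are the ends of the double bond. C3-N9 drops to a single bond, C2-C8 drops to a single bond, and a ring of five atoms closes.

The ends can pair up in two ways: C3-C8 forms with N7-C2, or C3-C2 forms with N7-C8. C2 bears the methyl and the tert-butoxy group. Where N7-C2 forms, it ends up bonded to N7 in the ring; where C3-C2 forms, it ends up bonded to C3. Each pairing also comes in two forms. The ring carries two stereocentres, C2 and C3, and we get four products under four names. Path 1 leads to `C[C@H:3]1[CH2:8][C@:2](C)(OC(C)(C)C)[N:7]=[N:9]1` and path 2 to `C[C@@H:3]1[CH2:8][C@:2](C)(OC(C)(C)C)[N:7]=[N:9]1`, both with C3-C8 and N7-C2. Path 3 leads to `C[C@@H:3]1[N:9]=[N:7][CH2:8][C@@:2]1(C)OC(C)(C)C` and path 4 to `C[C@@H:3]1[N:9]=[N:7][CH2:8][C@:2]1(C)OC(C)(C)C`, both with C3-C2 and N7-C8.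

So we have four routes from one pair of molecules. How far have the new bonds come at each saddle point? How high is each barrier? Does one pairing of the ends stand apart from the other?

We take the saddle points in turn. In each of them the reacting atoms form a ring of five atoms. To talk about progress we need one convention: bond orders are Wiberg bond orders in the IAO basis, at B3LYP-D3(BJ)/def2-SVP. Path 1 shows lengths of 2.22 Å for C3-C8 and 2.34 Å for N7-C2 at the transition state of path 1, and on average the two forming bonds stand at 32% of their change in bond order. Path 2 shows lengths of 2.23 Å for C3-C8 and 2.44 Å for N7-C2 at the transition state of path 2, and on average the two forming bonds stand at 30% of their change in bond order. Turning to the other pairing, path 3 shows lengths of 2.24 Å for C3-C2 and 2.23 Å for N7-C8 at the transition state of path 3, and on average the two forming bonds stand at 36% of their change in bond order. Path 4 shows lengths of 2.22 Å for C3-C2 and 2.24 Å for N7-C8 at the transition state of path 4, and on average the two forming bonds stand at 36% of their change in bond order.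

Now we write the energies beside the structures, with one convention: unless the sentence names something else, read every energy as electronic energy at ωB97M-V/def2-TZVP on geometries from B3LYP-D3(BJ)/def2-SVP in the gas phase and every barrier as measured from the separated molecules. In the calculation, path 1 has a barrier of 19.7 kcal/mol in electronic energy above the separated molecules at ωB97M-V/def2-TZVP//B3LYP-D3(BJ)/def2-SVP in the gas phase on path 1. Path 2 comes to a barrier of 20.8 kcal/mol in electronic energy above the separated molecules at ωB97M-V/def2-TZVP//B3LYP-D3(BJ)/def2-SVP in the gas phase on path 2. Path 3 has a barrier of 21.1 kcal/mol in electronic energy above the separated molecules at ωB97M-V/def2-TZVP//B3LYP-D3(BJ)/def2-SVP in the gas phase on path 3. Path 4 shows a barrier of 20.5 kcal/mol in electronic energy above the separated molecules at ωB97M-V/def2-TZVP//B3LYP-D3(BJ)/def2-SVP in the gas phase on path 4. Across the series the four barriers span a range of 1.4 kcal/mol between the lowest and the highest value of the barrier in electronic energy above the separated molecules at ωB97M-V/def2-TZVP//B3LYP-D3(BJ)/def2-SVP in the gas phase in the series.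

What do we write for path 1 against path 4? The barrier in electronic energy above the separated molecules at ωB97M-V/def2-TZVP//B3LYP-D3(BJ)/def2-SVP in the gas phase of path 4 and that of path 1 lie 0.8 kcal/mol apart, which counts as about the same. On the board that stands as follows: path 1 and path 4 lie too close to name a winner. And path 1 against path 2? The barrier in electronic energy above the separated molecules at ωB97M-V/def2-TZVP//B3LYP-D3(BJ)/def2-SVP in the gas phase on path 1, 19.7 kcal/mol, is lower than that on path 2, 20.8 kcal/mol. And path 3 against path 2? The barrier in electronic energy above the separated molecules at ωB97M-V/def2-TZVP//B3LYP-D3(BJ)/def2-SVP in the gas phase on path 3, 21.1 kcal/mol, and that on path 2, 20.8 kcal/mol, are about the same.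

Then we set the saddle points side by side. Where along the reaction do they stand? The transition state is early in all four paths. How evenly do the two forming bonds share the work? In rising order of the synchronicity at the transition state: path 2, 0.84, and path 1, 0.87, about the same; path 4, 0.94, and path 3, 0.96, about the same. Last, what does each ring come to against the starting molecules? In rising order of the reaction energy in electronic energy between the separate, relaxed molecules of the two sides at ωB97M-V/def2-TZVP//B3LYP-D3(BJ)/def2-SVP in the gas phase: path 2, -39.6 kcal/mol; path 1, -38.4 kcal/mol; path 3, -34.0 kcal/mol, and path 4, -33.7 kcal/mol, about the same.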